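`N#CC[N:3]=[N+:8]=[N-:2].C/[CH:1]=[CH:5]/C>>C[C@H:1]1[N:3](CC#N)[N:8]=[N:2][C@@H:5]1C`

`N#CC[N:3]=[N+:8]=[N-:2].CS(=O)(=O)/[CH:5]=[CH:1]/C>>CS(=O)(=O)[C@H:5]1[N:2]=[N:8][N:3](CC#N)[C@@H:1]1C`

Each of the two reactions drawn here, read from left to right, is a 1,3-dipolar cycloaddition of an azide to an alkene.

In both the methyl member and the methylsulfonyl member, the azide is the same: a chain of three nitrogens, N3, N8 and N2, with a cyanomethyl group on N3. N8 is the central nitrogen, drawn with a formal positive charge, and N2 is the terminal one, drawn with a formal negative charge. Each alkene partner is drawn trans, with a C1-C5 double bond and a methyl group on C1. In both reactions two bonds form, N3-C1 and N2-C5, linking the ends of the azide chain to the two alkene carbons. No bond breaks as drawn: C1-C5 drops to a single bond, and N3-N8 drops to a single bond. The one group that is changed stands on C5, an atom that takes up a new bond: it is a methyl group in the methyl member and a methylsulfonyl group, attached through sulfur, in the methylsulfonyl member. Each product is a five-membered ring of N3, N8, N2, C5 and C1, with a double bond between N8 and N2 and all three substituents still in place.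

The two barriers have one kind of zero: the separated molecules; the geometries come from B3LYP-D3(BJ)/def2-SVP for both levels; the numbers compared are electronic energies in the gas phase; two barriers that lie 1.0 kcal/mol or less apart count as too close to call. The methyl member's barrier stands at 19.9 kcal/mol and the methylsulfonyl member's at 18.6 kcal/mol at B3LYP/def2-SVP: the methylsulfonyl member has the lower one, by 1.3 kcal/mol. The barriers at B3LYP-D3(BJ)/def2-SVP are 12.5 kcal/mol for the methyl member and 9.4 kcal/mol for the methylsulfonyl member; between the two lies a gap of 3.1 kcal/mol, the methylsulfonyl member being the lower. The change from B3LYP/def2-SVP to B3LYP-D3(BJ)/def2-SVP moves the methyl member's barrier by -7.4 kcal/mol and the methylsulfonyl member's by -9.2 kcal/mol; the methylsulfonyl member's barrier less the methyl member's makes a gap of -1.3 kcal/mol before the change and of -3.1 kcal/mol after, a move of 1.8 kcal/mol. Across 490 counted pairs of 505 reactions in this class, by size, the median move is 7.5 kcal/mol for a barrier and 0.6 kcal/mol for a gap, and eight gaps of ten move by 1.3 kcal/mol or less; of the 267 pairs whose gap is called at B3LYP/def2-SVP, the order is kept at B3LYP-D3(BJ)/def2-SVP by 218, turned round by 1 and too close to call for 48; the count holds this pair too. When a further pair of the class is taken up, what the gap is at B3LYP/def2-SVP serves as the estimate at B3LYP-D3(BJ)/def2-SVP, and 1.3 kcal/mol is what eight of ten keep within; a barrier by itself moves by 7.5 kcal/mol in the median, at least twice as far as a gap (0.6 kcal/mol); the 1.3 kcal/mol comes from the spread of the gaps' moves and holds nothing of the error of either level. Here the gap moves by 1.8 kcal/mol and so lies beyond the 1.3 kcal/mol that eight of ten keep; and the order stands: the lower barrier is the methylsulfonyl member's at B3LYP/def2-SVP and at B3LYP-D3(BJ)/def2-SVP.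

How often such an estimate holds was counted on some computed cases of the class; for further cases it may hold less often.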